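Question: in the addition of `C#[N+][NH-]` to the carbon-carbon double bond of `C=CC(=O)N(C)C`, what are the two possible orientations, how high is the barrier of each, and what sets their transition states apart?

Start with the structures. In `[CH:7]#[N+:8][NH-:9]` the three reacting atoms form a chain. C7 carries one hydrogen and is triply bonded to N8, which bears the formal positive charge, and N9 carries one hydrogen and the formal negative charge. In `CN(C)C(=O)[CH:6]=[CH2:4]` the double bond joins C6 and C4. C6 carries one hydrogen and the dimethylamide group, attached through its carbonyl carbon, and C4 is an unsubstituted methylene end. The chain ends in C7 and N9, the double bond in C6 and C4, and that leaves two ways of pairing them.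

On the substituted carbon at carbon path, C7-C6 and N9-C4 are the new bonds: `[CH:7]#[N+:8][NH-:9].CN(C)C(=O)[CH:6]=[CH2:4]>>CN(C)C(=O)[C@@H:6]1[CH:7]=[N:8][NH:9][CH2:4]1`. On the substituted carbon at nitrogen path, C7-C4 and N9-C6 are the new bonds: `[CH:7]#[N+:8][NH-:9].CN(C)C(=O)[CH:6]=[CH2:4]>>CN(C)C(=O)[C@@H:6]1[NH:9][N:8]=[CH:7][CH2:4]1`. Each way closes a ring of five atoms. In both, the triple bond C7-N8 drops to a double bond and C6-C4 drops to a single bond. In `CN(C)C(=O)[C@@H:6]1[CH:7]=[N:8][NH:9][CH2:4]1` the amide-bearing C6 is bonded to C7, and the methylene C4 to N9. In `CN(C)C(=O)[C@H:6]1[CH2:4][CH:7]=[N:8][NH:9]1` the amide-bearing C6 is bonded to N9, and the methylene C4 to C7.

Three things are open. How far have the new bonds come at each transition state? How high is each barrier? Where do the two transition states differ?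

Bond changes need a convention: by bond order is meant the Wiberg bond order in the IAO basis, by charge the IAO charge, at B3LYP-D3(BJ)/def2-SVP. At both transition states the reacting atoms form a ring of five atoms, with the amide carbonyl group s-cis to the C6-C4 double bond in each. Take the pairing of C7 with C6 and N9 with C4. On average the two forming bonds stand at 26% of their change in bond order at the transition state of the substituted carbon at carbon path, and the same transition state shows a synchronicity of 0.89 at the transition state of the substituted carbon at carbon path. Take now the rival pairing of C7 with C4 and N9 with C6. On average the two forming bonds stand at 23% of their change in bond order at the transition state of the substituted carbon at nitrogen path, and this transition state shows a synchronicity of 0.79 at the transition state of the substituted carbon at nitrogen path.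

Now the barriers, with the convention for all energies: unless something else is named, an energy here is an electronic energy at ωB97M-V/def2-TZVP on geometries from B3LYP-D3(BJ)/def2-SVP in the gas phase, and a barrier is counted from the separated molecules. Going from the substituted carbon at carbon path to the substituted carbon at nitrogen path lowers the barrier in electronic energy above the separated molecules at ωB97M-V/def2-TZVP//B3LYP-D3(BJ)/def2-SVP in the gas phase by 1.8 kcal/mol, from 3.7 kcal/mol to 1.9 kcal/mol. The substituted carbon at nitrogen path is favoured over the substituted carbon at carbon path, of the paths computed.

What sets the two transition states apart? As for their place on the path, the transition state is early in both paths. On the progress of the new bonds, the mean share of their change in bond order that the two forming bonds have made at the transition state of the substituted carbon at carbon path, 26%, and that at the transition state of the substituted carbon at nitrogen path, 23%, are about the same. On how evenly the bonds change, the synchronicity at the transition state of the substituted carbon at nitrogen path, 0.79, is smaller than that at the transition state of the substituted carbon at carbon path, 0.89.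

The charges come next, atom by atom, each pair in the order of the two paths as named above. The calculation has C7 with a charge of -0.14 e at the transition state of the substituted carbon at carbon path beside C7 with a charge of -0.12 e at the transition state of the substituted carbon at nitrogen path. At the nitrogen end of the chain, the charge on N9 at the transition state of the substituted carbon at nitrogen path, -0.36 e, is more negative than that at the transition state of the substituted carbon at carbon path, -0.33 e. The amide-bearing carbon appears as C6 with a charge of -0.22 e at the transition state of the substituted carbon at carbon path beside C6 with a charge of -0.20 e at the transition state of the substituted carbon at nitrogen path. The methylene end appears as C4 with a charge of -0.24 e at the transition state of the substituted carbon at carbon path beside C4 with a charge of -0.26 e at the transition state of the substituted carbon at nitrogen path.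

Turning to the two ring products, the reaction energy in electronic energy between the separate, relaxed molecules of the two sides at ωB97M-V/def2-TZVP//B3LYP-D3(BJ)/def2-SVP in the gas phase on the substituted carbon at nitrogen path, -69.4 kcal/mol, is lower than that on the substituted carbon at carbon path, -67.7 kcal/mol.

One further pair of barriers stands beside the gap given above: the barrier in electronic energy above the separated molecules at B3LYP-D3(BJ)/def2-SVP in the gas phase on the substituted carbon at carbon path, 0.8 kcal/mol, is higher than that on the substituted carbon at nitrogen path, -1.7 kcal/mol.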